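`CC(=O)c1ccc([C:1]2=[C:4](C#N)[C@H:6]3O[C@@H:9]2[CH:5]=[CH:2]3)cc1`

Bonds to make or break, by label: C6-C4 and C9-C1, in `CC(=O)c1ccc([C:1]2=[C:4](C#N)[C@H:6]3O[C@@H:9]2[CH:5]=[CH:2]3)cc1>>CC(=O)c1ccc([C:1]#[C:4]C#N)cc1.o1[cH:6][cH:2][cH:5][cH:9]1`. The step drawn here, read from left to right, is a retro-Diels-Alder loss of an alkyne from a 7-oxanorbornadiene to a furan.

The left side is one molecule, a bicycle: its bridgehead carbons C6 and C9 are joined three ways, through the ring oxygen, through the pair C4 and C1, and through the pair C2 and C5. The right side is two molecules. One is the alkyne `CC(=O)c1ccc(C#CC#N)cc1`, an open carbon chain on a benzene ring. The other is furan `c1ccoc1`, a five-membered ring with one oxygen.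

C6-C4 breaks and C9-C1 breaks, both of them carbon-carbon single bonds as drawn. With these two gone, every link between the atoms of the alkyne and the atoms of the furan is cut. No bond forms between atoms that stand apart on the left. The remaining changes lie in bonds that are already there: C1-C4 rises to a triple bond, C6-C2 and C5-C9 each rise to a double bond, and C2-C5 drops to a single bond.

The two ends of the alkyne carry different groups. C1 bears the benzene ring, which has an acetyl group para to C1, and C4 bears the cyano group. C6 and C9 each bear one hydrogen, and both are drawn as stereocentres on the left; on the right they carry no stereo marks.

A reaction energy here is the product side's energy less the reactant side's, taken between the separate, relaxed molecules of the two sides; the geometries, the harmonic frequencies and the energies all come from one level, B3LYP-D3(BJ)/def2-SVP in the gas phase; the class is one in which one molecule becomes two. The correction of this step is -3.1 kcal/mol: its reaction energy is 14.0 kcal/mol in electronic energy and 10.9 kcal/mol with zero-point energy. The correction is a change in zero-point energy, the energy that every vibration keeps even at absolute zero: where one molecule splits, some of its vibrations turn into translation and rotation of the two parts, which takes from the product side's zero-point energy. Class aside, over 8,144 computed steps in which one molecule becomes two, none larger than 24 non-hydrogen atoms, the middle one of the corrections is -3.8 kcal/mol; four in five stay between -5.0 kcal/mol and -2.4 kcal/mol; a step of an unknown class can go by this: take 3.8 kcal/mol off its electronic reaction energy, give or take 1.4 kcal/mol. The 242 steps counted for this class have their median correction at -3.8 kcal/mol, and four in five of the corrections lie between -4.4 kcal/mol and -3.0 kcal/mol; this step lies inside that range. With the class known, take 3.8 kcal/mol off a further step's electronic reaction energy to get the one with zero-point energy, with a margin of 0.8 kcal/mol (how far that range reaches from its median); the two margins come from how far the corrections scatter; the error of the level itself is in neither. For this step the count of molecules alone leads to 10.2 kcal/mol, the calculation to 10.9 kcal/mol: a gap of 0.7 kcal/mol, inside the count's margin of 1.4 kcal/mol. The class's rule on this step: 14.0 kcal/mol less 3.8 kcal/mol gives 10.2 kcal/mol, 0.7 kcal/mol from the computed 10.9 kcal/mol, inside the class's margin of 0.8 kcal/mol; the two estimates are equally close.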